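How high is the barrier of the step `C/[CH:3]=[CH:9]/[CH:5]=[CH2:7].c1cc(C[CH:4]=[O:6])co1>>C[C@@H:3]1[CH:9]=[CH:5][CH2:7][O:6][C@H:4]1Cc1ccoc1`, how long are the two forming bonds at its transition state, and where on the path does that state lie?

The forecaster could see the structures of both sides and the changing bonds; it could see no number of the calculation. As drawn, from left to right, this step is a hetero-Diels-Alder reaction of a diene with a heterodienophile. Partner A is `[CH2:7]=[CH:5]/[CH:9]=[CH:3]/C`, which bears C3, C5, C7 and C9, and partner B is `[O:6]=[CH:4]Cc1ccoc1`, which bears C4 and O6.

Read from the drawing, C3 is the end of the diene that carries the methyl group, and C7 is the methylene end at the other terminus. C4 is the aldehyde carbon, double-bonded to O6 and tied through a methylene group to the furan ring. Two bonds form, C3-C4 and C7-O6, and they close a ring of six atoms: C3, C9, C5, C7, O6 and C4. In the drawn product C9-C5 gains double-bond character, C3-C9 and C5-C7 each drop to a single bond, and C4-O6 drops to a single bond.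

From these structures the forecaster reasoned that a simple aldehyde would be a weak dienophile. It reasoned that a diene with only a methyl group would offer no strong activation either. The forecaster argued that the free-energy barrier would also carry the full entropic penalty of bringing two molecules into one ordered cyclic arrangement. It concluded that the step should be slow without a catalyst. For the geometry, the forecaster reasoned that the methyl group should make C3 slightly richer in electrons, a premise that is probably mistaken, since a terminal methyl group usually enriches the far end of a diene, here C7. On that premise it expected charge to flow from C3 to the electrophilic carbon C4. It pictured the oxygen as slow to bond. It expected C3-C4 to be the more advanced bond and C7-O6 to be the longer one. The forecaster pictured the diene already partly distorted and the forming bonds still short of complete; it expected the transition state to sit in the middle of the path.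

The calculation now takes these points in turn, beginning with the forming bonds. For the carbon-carbon bond, the optimised path has C3-C4 measuring 1.54 Å at the product end of the path and C3-C4 measuring 2.09 Å at the transition state. The forecast of 2.05 Å for C3-C4 proved 0.04 Å too short, which counts as a hit. For the carbon-oxygen bond, the same path has C7-O6 measuring 1.41 Å at the product end of the path and C7-O6 measuring 1.99 Å at the transition state. The forecast of 2.30 Å for C7-O6 proved 0.31 Å too long.

The next question is where the saddle point lies on the path. By bond order is meant the Wiberg bond order in the IAO basis, by charge the IAO charge, at B3LYP-D3(BJ)/def2-SVP. The two new bonds stand at a bond order of 0.45 for C3-C4 at the transition state and a bond order of 0.38 for C7-O6. Along the diene chain, the same structure has a bond order of 1.44 for C9-C5, a bond order of 1.39 for C3-C9 and a bond order of 1.45 for C5-C7. The carbonyl group of partner B carries a bond order of 1.43 for C4-O6. In terms of progress, C3-C4 has covered 46% of the way to its product bond order, and C7-O6 has covered 39% of the way to its product bond order. The two forming bonds have made 43% of their change in bond order on average. The blind forecast that the transition state would be central holds: this is a central transition state.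

Next come the frontier orbitals of the two partners. Partner A has the HOMO of partner A at -6.2 eV at B3LYP-D3(BJ)/def2-SVP and the LUMO of partner A at -0.8 eV at B3LYP-D3(BJ)/def2-SVP. Partner B has the HOMO of partner B at -6.3 eV at B3LYP-D3(BJ)/def2-SVP and the LUMO of partner B at -0.9 eV at B3LYP-D3(BJ)/def2-SVP. Across the pair, the gap from the HOMO of partner A to the LUMO of partner B at B3LYP-D3(BJ)/def2-SVP, 5.3 eV, and the gap from the HOMO of partner B to the LUMO of partner A at B3LYP-D3(BJ)/def2-SVP, 5.5 eV, are about the same.

The last question is the height of the climb. The setting, unless another is named: free energy (low modes after Grimme, 1 M), ωB97M-V/def2-TZVP//B3LYP-D3(BJ)/def2-SVP, the gas phase, with a barrier measured from the separated molecules. The transition state computed for this step is the exo one; the endo one lies lower in energy. Over the whole step, the calculation arrives at a -8.0 kcal/mol reaction energy between the separate, relaxed molecules of the two sides, in free energy (low modes after Grimme, 1 M) at ωB97M-V/def2-TZVP//B3LYP-D3(BJ)/def2-SVP in the gas phase. The path has a single stage. The electronic energy of the saddle point divides into the cost for each partner and their contact: the 27.7 kcal/mol of electronic energy to distort partner A, the 16.3 kcal/mol of electronic energy to distort partner B and the electronic interaction energy of -22.7 kcal/mol between them add up to the barrier of 21.3 kcal/mol in electronic energy above the separated molecules at B3LYP-D3(BJ)/def2-SVP in the gas phase. In free energy the reaction faces a barrier that comes to 41.6 kcal/mol above the separated molecules, in free energy (low modes after Grimme, 1 M) at ωB97M-V/def2-TZVP//B3LYP-D3(BJ)/def2-SVP in the gas phase. The blind forecast of 38.0 kcal/mol for the barrier in free energy (low modes after Grimme, 1 M) above the separated molecules at ωB97M-V/def2-TZVP//B3LYP-D3(BJ)/def2-SVP in the gas phase proved 3.6 kcal/mol too low.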